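Look first at what sits on the reacting atoms. One starting molecule is `C[C:9]#[N+:3][CH2-:7]`: a methylene end, C7, on N3, and at the far side of N3 a carbon, C9, that carries a methyl group. The other is `CCO[CH:4]=[C:6](C)C`, an alkene with an ethoxy group and a hydrogen on C4 and two methyl groups on C6. Each end of the three-atom unit C7, N3, C9 must bond to one alkene carbon, and there are two ways to pair them.

One way is `C[C:9]#[N+:3][CH2-:7].CCO[CH:4]=[C:6](C)C>>CCO[C@H:4]1[CH2:7][N:3]=[C:9](C)[C:6]1(C)C`, the methyl-bearing carbon at substituted carbon path: C9-C6 and C7-C4 form. The other is `C[C:9]#[N+:3][CH2-:7].CCO[CH:4]=[C:6](C)C>>CCO[C@H:4]1[C:9](C)=[N:3][CH2:7][C:6]1(C)C`, the methyl-bearing carbon at unsubstituted carbon path (in this name "unsubstituted" means only that the ethoxy-bearing C4 has no methyl group): C9-C4 and C7-C6 form. In either case C4-C6 drops to a single bond and N3-C9 to a double bond. Either way a five-membered ring results, with one nitrogen in it. One pairing puts the methyl-bearing C9 onto the carbon with two methyl groups, and the rival pairing puts it onto the carbon with the ethoxy group.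

A chemist would want to guess between these from the drawings alone, and a forecaster did. The forecaster reasoned that C7 would act as the carbanion-like end and C9 as the electrophilic end, which is probably mistaken: in such a nitrile ylide C9 is usually the nucleophilic end. It reasoned that the ethoxy group on C4 would make C6 the nucleophilic end of the alkene. The forecaster therefore expected that the empty orbital of the three-atom unit and the filled orbital of the alkene would pair best with C9 meeting C6 and C7 meeting C4. The forecaster thought that the methyl groups on C9 and C6 would get in each other's way on that path, but it judged that the orbital match would outweigh this. The forecaster expected that the methyl-bearing carbon at substituted carbon path would have the lower barrier.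

Unless something else is named, an energy here is an electronic energy at ωB97M-V/def2-TZVP on geometries from B3LYP-D3(BJ)/def2-SVP in the gas phase and a barrier is counted from the separated molecules. The blind forecast that the methyl-bearing carbon at substituted carbon path would have the lower barrier does not hold: the barrier in electronic energy above the separated molecules at ωB97M-V/def2-TZVP//B3LYP-D3(BJ)/def2-SVP in the gas phase on the methyl-bearing carbon at unsubstituted carbon path, 12.6 kcal/mol, and that on the methyl-bearing carbon at substituted carbon path, 11.9 kcal/mol, are about the same.

The gap between those two barriers deserves its own line. The barrier in electronic energy above the separated molecules at ωB97M-V/def2-TZVP//B3LYP-D3(BJ)/def2-SVP in the gas phase of the methyl-bearing carbon at substituted carbon path and that of the methyl-bearing carbon at unsubstituted carbon path lie 0.7 kcal/mol apart, which counts as about the same. The methyl-bearing carbon at substituted carbon path and the methyl-bearing carbon at unsubstituted carbon path lie too close to name a winner.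

Next come the structures at the top of each path, where a chemist wants to know how the two new bonds are getting on. The bond orders are of Wiberg's kind, in the IAO basis, at B3LYP-D3(BJ)/def2-SVP. Start with the pairing of C9 with C6: C9-C6 has covered 26% of the way to its product bond order at the transition state of the methyl-bearing carbon at substituted carbon path, and C7-C4 has covered 25% of the way to its product bond order. C9-C6 and C7-C4 are about equally far along at the transition state of the methyl-bearing carbon at substituted carbon path. Over on the rival pairing, C9-C4 has covered 26% of the way to its product bond order at the transition state of the methyl-bearing carbon at unsubstituted carbon path, and C7-C6 has covered 24% of the way to its product bond order. C9-C4 and C7-C6 are about equally far along at the transition state of the methyl-bearing carbon at unsubstituted carbon path. Setting the two saddle points side by side, the two paths are about the same in the mean share of their change in bond order that the two forming bonds have made and the synchronicity, all at the transition state. As for the place of the saddle point along the way from starting molecules to ring, the transition state is early in both paths.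

Now the two rings themselves, `CCO[C@H:4]1[CH2:7][N:3]=[C:9](C)[C:6]1(C)C` and `CCO[C@H:4]1[C:9](C)=[N:3][CH2:7][C:6]1(C)C`. In the one, C7 stands between N3 and C4, and C9 between N3 and C6. In the other, C9 stands between N3 and C4, and C7 between N3 and C6. The reaction energy in electronic energy between the separate, relaxed molecules of the two sides at ωB97M-V/def2-TZVP//B3LYP-D3(BJ)/def2-SVP in the gas phase on the methyl-bearing carbon at unsubstituted carbon path, -75.2 kcal/mol, and that on the methyl-bearing carbon at substituted carbon path, -75.5 kcal/mol, are about the same.

A chemist planning around these numbers also asks how much they depend on the method. The barrier in electronic energy above the separated molecules at B3LYP-D3(BJ)/def2-SVP in the gas phase on the methyl-bearing carbon at unsubstituted carbon path, 9.7 kcal/mol, and that on the methyl-bearing carbon at substituted carbon path, 8.8 kcal/mol, are about the same.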